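Look at what is drawn before you think about any number. You have two molecules on the board: ethane, `CC`, and a partner, `[NH2+]=[C-]C(=O)O`. With labels they are `C[CH3:8]` and `O[C:3](=[O:1])[C-:7]=[NH2+:2]`. Take the partner atom by atom. C7 bears a formal negative charge and has only two neighbours. One neighbour is the nitrogen N2, drawn with a double bond to C7 and a formal positive charge. The second neighbour is C3, the carbon of a carboxylic acid group, and O1 is the carbonyl oxygen of that group. In ethane, C8 is one of the two methyl carbons, and Ha and H8 are two of the hydrogens on it. What does the opening step change? In step 1 C8-C7 and O1-Ha form and C8-Ha breaks.

Set the two sides next to each other. In the reactants Ha is bonded to C8; in the product it is bonded to O1, and C8 is bonded to C7. What molecule does that give? It gives one molecule, `CCC(N)=C(O)O`, with labels `C[CH2:8][C:7](=[C:3](O)[OH:1])[NH2:2]`. Ethane's two carbons are an ethyl group on C7 here. Both formal charges are gone from the drawing. C7-N2 drops to a single bond, C3-C7 rises to a double bond, and C3-O1 drops to a single bond. C3 carries two hydroxyl groups in this drawing, and N2 is an amino group on C7.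

Which atoms close up at the saddle point? Five of the six atoms whose bonds change form a ring: C8, Ha, O1, C3 and C7. N2 stands outside that ring. Before you ask how far each bond has changed, note one convention: bond orders are Wiberg bond orders in the IAO basis and charges are IAO charges, at B3LYP-D3(BJ)/def2-SVP on the data set's geometries. The optimised structure has C8-C7 at 2.02 Å and O1-Ha at 1.36 Å and C8-Ha at 1.30 Å at the saddle point of step 1. How much bond is there in each of these three? The calculation finds C8-C7 with a bond order of 0.45, O1-Ha with a bond order of 0.31 and C8-Ha with a bond order of 0.46. The three bonds whose drawn order changes show C7-N2 with a bond order of 1.36, C3-C7 with a bond order of 1.41 and C3-O1 with a bond order of 1.35.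

How high does this saddle point stand? For that you need to know what kind of energy is meant and whose it is.

The energies are electronic energies, without zero-point or thermal corrections; the level is B3LYP-D3/TZVP, the medium the gas phase; a barrier counts from the side before its step, each molecule optimised on its own. The energies are the RGD1 data set's own, at B3LYP-D3/TZVP; the set tied each saddle point to its reaction by a trained classifier and reports no path followed from any of them at a DFT level; bond orders and charges are ours, at B3LYP-D3(BJ)/def2-SVP on its geometries.

With that said, the computed result is a barrier of 45.1 kcal/mol for step 1. Between the two sides you find a reaction energy of -23.0 kcal/mol for step 1. The way back comes with a reverse barrier of 68.1 kcal/mol for step 1.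

Now you turn to the next entry, and a word on the labels is due.

The labels are carried from one step into the next, so that an atom has one label throughout. Where a molecule has several like atoms, which of them gets the label is our convention, no finding.

The reactant is the molecule you have just drawn, `C[CH2:8][C:7]([NH2:2])=[C:3](O)[OH:1]`. Where do the named atoms sit in it? Ha is on O1, one of the two hydroxyl oxygens on C3. H8 is one of the two hydrogens on C8, the methylene carbon of the ethyl group, which is bonded to C7. What changes here? In step 2 Ha-H8 forms and C8-H8 and O1-Ha break.

That gives two molecules, `C/C=C(/N)C(=O)O` and dihydrogen, `[H][H]`; with labels they are `C/[CH:8]=[C:7](\[C:3](O)=[O:1])[NH2:2]` and `[H][H]`. Read the organic product bond by bond. C8-C7 rises to a double bond, C3-C7 drops to a single bond, and C3-O1 rises to a double bond. C3 carries a carbonyl oxygen and one hydroxyl group, which makes a carboxylic acid group. The carbon-carbon double bond lies between C8, which bears the methyl group, and C7, which bears the amino group.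

What ring do you see at the saddle point this time? The reacting atoms form a ring of six atoms: Ha, H8, C8, C7, C3 and O1. The distances in it are Ha-H8 at 0.95 Å and C8-H8 at 1.59 Å and O1-Ha at 1.35 Å at the saddle point of step 2. As bond orders you get Ha-H8 with a bond order of 0.48, C8-H8 with a bond order of 0.36 and O1-Ha with a bond order of 0.37. Around the rest of the ring stand C8-C7 with a bond order of 1.37, C3-C7 with a bond order of 1.27 and C3-O1 with a bond order of 1.40. And the height? The climb comes out as a barrier of 47.6 kcal/mol for step 2. Its two sides are set apart by a reaction energy of 4.3 kcal/mol for step 2. The way back has a reverse barrier of 43.3 kcal/mol for step 2.

You have reached the last side, and the energies can be laid out as a whole.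

No number here says that a molecule would take this road. Each step stands in the data set as an entry of its own, and we have laid them end to end: one entry's product is the next entry's reactant, and its energies in the two entries agree within 0.05 kcal/mol.

The first group of statements sets the two barriers side by side and says where this road finishes. Step 2's barrier, 47.6 kcal/mol, is the largest, but step 1's, 45.1 kcal/mol, lies within 3.0 kcal/mol of it: no step of this chain is called the slowest. On the finish: the end of this chain lies 18.7 kcal/mol below the starting molecules.

The second group is about the tops of this road and the rise toward them. The largest rise of this chain, 47.6 kcal/mol, runs from the product of step 1 to the saddle point of step 2. No point of this chain lies higher than the saddle point of step 1, 45.1 kcal/mol above the starting molecules. And here is how the height of the second saddle point is obtained: step 2's barrier, 47.6 kcal/mol, is counted from the product of step 1, which lies 23.0 kcal/mol below the starting molecules: so the saddle point of step 2 lies 24.6 kcal/mol above the starting molecules.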